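Bonds to make and break, read off `O=[N+]([O-])c1ccc([C:8]#[CH:3])cc1.C[S:6][OH:9]>>C[S@:6]([C:8](c1ccc([N+](=O)[O-])cc1)=[CH2:3])=[O:9]`: C3-H9 and C8-S6 form, O9-H9 breaks.
As drawn, from left to right, this step is a syn addition of a sulfenic acid to an alkyne over five centres, giving the vinyl sulfoxide.
The alkyne is a benzene ring with two groups para to each other, a nitro group and an ethynyl group. In the ethynyl group, C8 is the internal carbon, bonded to the ring, and C3 is the terminal carbon, bearing one hydrogen. In the sulfenic acid, S6 carries a methyl group and O9, and O9 carries H9. The two ends of the alkyne get different partners: S6 goes to C8, the ring-bearing carbon, and H9 goes to C3, the terminal carbon. New in the product: C3-C8 is drawn as a double bond, C3 is a methylene end with two hydrogens, and C8 bears the ring and S6. S6 has three neighbours, namely the methyl group, C8 and O9, with O9 drawn doubly bonded and free of hydrogen, and sulfur is drawn with a defined configuration.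
The geometries come from B3LYP-D3(BJ)/def2-SVP; the barriers, electronic energies in the gas phase, count from the separated molecules.
-0.7 kcal/mol: by so much this step's barrier moves from M06-2X/def2-TZVP, 13.1 kcal/mol, to ωB97M-V/def2-TZVP, 12.4 kcal/mol.
The median move among 338 steps of its class computed alike is -0.6 kcal/mol; eight of ten are found in the span from -1.1 kcal/mol to -0.3 kcal/mol: this step lies inside that span.
The barrier at ωB97M-V/def2-TZVP of a next step computed alike is estimated by its barrier at M06-2X/def2-TZVP with the class's median added, give or take 0.5 kcal/mol: no fewer than eight of ten counted steps lay within the allowance.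
The bare distance between this step's two barriers is 0.7 kcal/mol; the sum with the median is 12.5 kcal/mol, 0.1 kcal/mol the distance left: within the allowance.
This step belongs to the 338 steps counted.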